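On seeing the two structures, the forecaster thought that the central ketene carbon would be the most electrophilic site in the molecule. The step in question is `C1CCC([C:1]([CH:2]=[C:7]=[O:3])=[O:5])C1.C[C:6](C(F)(F)F)=[O:8]>>C[C@:6]1(C(F)(F)F)[O:5][C:1](C2CCCC2)=[CH:2][C:7](=[O:3])[O:8]1`. The step drawn here, read from left to right, is a [4+2] cycloaddition of an alpha-oxoketene with a carbonyl compound to a 1,3-dioxin-4-one. Partner A is `[O:3]=[C:7]=[CH:2][C:1](=[O:5])C1CCCC1`, which bears C1, C2, O3, O5 and C7, and partner B is `C[C:6](=[O:8])C(F)(F)F`, which bears C6 and O8.

Two bonds form in the drawn step, O5-C6 and C7-O8. C1 carries the cyclopentyl ring and the acyl oxygen O5, C2 links C1 to the ketene carbon C7, and O3 is bonded to C7. C6 carries a methyl group and a trifluoromethyl group beside its oxygen O8. The product holds a six-membered ring.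

The forecaster reasoned that the acyl group conjugated to C7 would make that carbon more electrophilic still. It reasoned that the lone pair of O8 should engage C7 first and most strongly, so that C7-O8 would be considerably more advanced than O5-C6. The trifluoromethyl group on C6 was thought to make that carbon a better acceptor for O5. The forecaster reasoned that this better acceptor would keep O5-C6 from lagging as much as it otherwise might. The forecaster expected the same group to lower the barrier relative to an unactivated ketone. The forecaster pictured a short forming C7-O8 bond beside a longer forming O5-C6 bond. The forecaster judged that the transition state would be central, with the lagging bond offset by the advanced one.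

How long are the new bonds at the saddle point? The optimised structure has C7-O8 measuring 2.06 Å at the transition state; the forecast of 1.80 Å for C7-O8 is 0.26 Å shorter than the calculated value. At the other new bond the structure shows O5-C6 measuring 2.03 Å. The forecast of 2.10 Å for O5-C6 is 0.07 Å longer than the calculated value and counts as a hit. At the opposite end of the path, the pair stands at O5-C6 measuring 1.42 Å at the product end of the path and C7-O8 measuring 1.39 Å.

How far have the two bonds come at the saddle point? Charges are IAO charges and bond orders are Wiberg bond orders in the IAO basis, at B3LYP-D3(BJ)/def2-SVP. The calculation assigns an O5-C6 bond order of 0.25 at the transition state and a C7-O8 bond order of 0.22. Elsewhere in the forming ring, the same structure carries a C1-C2 bond order of 1.23, an O5-C1 bond order of 1.57 and a C2-C7 bond order of 1.44, and the ketone partner keeps a C6-O8 bond order of 1.61. O5-C6 stands at 26% of its change in bond order, and C7-O8 stands at 22% of its change in bond order. On average the two forming bonds stand at 24% of their change in bond order. The blind forecast that the transition state would be central does not hold: the transition state is early. O5-C6 and C7-O8 are about equally far along at the transition state, with a synchronicity of 0.92 at the transition state. The blind forecast that C7-O8 would be considerably more advanced than O5-C6 does not hold. Along the path the bonds change in one stage, and along the path O5-C6 and C7-O8 change together.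

What does it cost the partners to reach this geometry? Energies are given in enthalpy at ωB97M-V/def2-TZVP//B3LYP-D3(BJ)/def2-SVP in the gas phase, unless something else is named, and a barrier is counted from the complex of the two partners. The saddle point demands 13.7 kcal/mol of electronic energy to distort partner A into its transition-state shape at B3LYP-D3(BJ)/def2-SVP in the gas phase. Partner B requires 6.0 kcal/mol of electronic energy to distort partner B into its transition-state shape at B3LYP-D3(BJ)/def2-SVP in the gas phase. Against these stands an electronic interaction energy of -23.0 kcal/mol between the two distorted partners at the transition state at B3LYP-D3(BJ)/def2-SVP in the gas phase.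

How high is the step, and where does it end? The path closes with a reaction energy in enthalpy between the minima at the two ends of the path at ωB97M-V/def2-TZVP//B3LYP-D3(BJ)/def2-SVP in the gas phase that comes to -22.8 kcal/mol. The climb to the saddle point comes out as an 8.4 kcal/mol barrier in enthalpy above the complex of the two partners at ωB97M-V/def2-TZVP//B3LYP-D3(BJ)/def2-SVP in the gas phase. The blind forecast of 13.0 kcal/mol for the barrier in enthalpy above the complex of the two partners at ωB97M-V/def2-TZVP//B3LYP-D3(BJ)/def2-SVP in the gas phase lies 4.6 kcal/mol over the calculated value.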